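The question: how high is the barrier of the step `c1(n([c:8]([Cl:5])nc1Cl)-c1ccc(Cl)cc1)-c1c(cc(cc1F)F)F.n1[n-:6]ccc1>>c1(-n2[c:8](nc(c2-c2c(F)cc(F)cc2F)Cl)-[n:6]2cccn2)ccc(Cl)cc1.[Cl-:5]`, and how long are C8-N6 and C8-Cl5 at its transition state?

At first sight the forecaster thought that the five-membered imidazole ring would accept negative charge less readily than a diazine would. It expected the pyridine-like nitrogen beside C8 to take up charge. It also expected the second chlorine and the trifluorophenyl ring to help through inductive withdrawal. The forecaster judged that the pyrazolide, as a delocalised anion, should be no especially aggressive nucleophile. The forecaster assumed that the anion would be well bound through contacts with polarised aryl hydrogens, and it expected that those contacts would have to be given up for the anion to reach C8. It reasoned that both of these points should raise the barrier. For the geometry, the forecaster reasoned that the ring would offer limited stabilisation of an adduct. It expected that C8-N6 would have to be fairly well formed for chloride to be pushed out, and it expected that bond to stay longer than a finished one. It expected C8-Cl5 to stretch beyond its normal length, since chloride should be a good leaving group that begins to depart as charge builds up.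

As drawn, C8 stands between the two ring nitrogens and bears Cl5, and N6 is a ring nitrogen of the pyrazolide. C8-N6 forms and C8-Cl5 breaks, both at this one carbon.

The drawing shows an attack of an anionic nucleophile at a halogen-bearing aromatic carbon.

Both energies and geometries come from OrbMol v2, a neural network potential. Energies are gas-phase free energy (298 K and 1 atm, low modes after Grimme), measured from the complex of the two partners, save where noted.

For the height of the step, the calculation shows a barrier that comes to 11.2 kcal/mol. The blind forecast of 17.0 kcal/mol for the barrier lies 5.8 kcal/mol over the calculated value. The step as a whole carries a reaction energy of -33.2 kcal/mol between the two end minima, where the products remain together as one complex. The path was followed from one initial conformer.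

Now the two bonds. Charges and Wiberg bond orders are those of GFN2-xTB. The new bond comes to C8-N6 at 1.40 Å at the path's product end. The saddle point carries a C8-N6 bond order of 0.38 at the saddle and C8-N6 at 1.99 Å in the transition structure. The guess of 1.90 Å for C8-N6 is 0.09 Å shorter than the calculated value.

The bond that breaks shows C8-Cl5 measuring 1.70 Å in the path's first minimum. The computed saddle point has a C8-Cl5 bond order of 0.94 at the transition state and C8-Cl5 at 1.75 Å in the transition structure. The forecast of 2.10 Å for C8-Cl5 is 0.35 Å longer than the calculated value. The potential imitates ωB97M-V in def2-TZVPD. To agree with DFT on similar steps, the energy of the saddle point was lowered by three tenths of a kcal/mol.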